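`CC(=O)c1ccc([C:3]2=[CH:2][CH2:7][O:9][C:4](=O)[CH2:5]2)cc1`

C5-C4 and C7-O9 are the two bonds that have to break in `CC(=O)c1ccc([C:3]2=[CH:2][CH2:7][O:9][C:4](=O)[CH2:5]2)cc1>>CC(=O)c1ccc([C:3]([CH:2]=[CH2:7])=[CH2:5])cc1.O=[C:4]=[O:9]`. The step drawn here, read from left to right, is a retro-hetero-Diels-Alder loss of carbon dioxide from a 3,6-dihydro-2-pyranone to a diene.

Note to self: walk round the reactant's ring atom by atom. It is six-membered: C3, C2, C7, O9, C4, C5, and back to C3. C3 and C2 share the ring double bond. C2 has one hydrogen. C7 is a methylene joined to C2 and to the ring oxygen O9. C4 is the carbonyl carbon of the ring ester, bonded to O9, to C5 and to a carbonyl oxygen outside the ring. C5 is another methylene, and it links C4 back to C3.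

Now cut the ring in both places. Breaking C5-C4 and C7-O9 releases C4 with its two oxygens, O9 and the carbonyl oxygen, as carbon dioxide. The other four ring atoms stay connected as an open chain, C5, C3, C2, C7. Every other change is a change of bond order between atoms that are already neighbours in the reactant. No new connection appears anywhere. C5-C3 rises to a double bond. C2-C7 rises to a double bond. C3-C2 drops to a single bond. O9-C4 rises to a double bond, which gives the linear carbon dioxide with its two carbon-oxygen double bonds.

So the diene has C5 and C7 as its two methylene ends, and C3 and C2 as its inner carbons.

Next, what the step carries at the reacting atoms. C3 has the one substituent of the whole ring, a phenyl ring, and that ring has an acetyl group in the para position. The phenyl ring stays on C3 from reactant to product, and the acetyl group is drawn the same on both sides. C2, C5 and C7 have hydrogens and nothing else beyond their chain and ring neighbours. C5 stands between the substituted carbon C3 and the carbonyl carbon C4. C7 stands between the alkene carbon C2 and the ester oxygen O9. The two breaking bonds are of different kinds: C5-C4 joins carbon to carbon, and C7-O9 joins carbon to oxygen.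

Counted from the minimum at the reactant end of the path, the energies are electronic, at B3LYP-D3(BJ)/def2-SVP in the gas phase; how far a bond has come is measured by the share made of its change in Wiberg bond order from end to end of the path. The barrier comes to 36.5 kcal/mol, the reaction energy to 0.0 kcal/mol. At the saddle point C5-C4 measures 1.72 Å (bond order 0.67) and C7-O9 measures 2.23 Å (bond order 0.27). 51%: so far, on the mean, the two breaking bonds have come at the saddle point; over 409 steps of the class, computed alike, the median is 53%, and the middle eight tenths run from 50% to 56%: this step lies at the lower edge of that span. These steps split at their median reaction energy, -0.4 kcal/mol: the half with the lower reaction energies has its saddle points at a median of 53%, the other half at 54%: in this class the two halves do not part clearly; this step is of the half with the higher reaction energies. Beside two other classes computed alike, from the most downhill on, each with its median reaction energy and the median of how far the bonds have come at its saddle points: a diimide reduction of an alkene, 222 steps: -71.4 kcal/mol, 21%; a Claisen-type [3,3]-sigmatropic rearrangement of an allyl vinyl or allyl aryl ether, sulfide or amine, 2,117 steps: -16.3 kcal/mol, 44%; this step's class, 409 steps: -0.4 kcal/mol, 53%. Over the steps of this step's class the bond in C5-C4's place is the further along at the saddle point in 0 of every 100, the one in C7-O9's place in 100; in 0 the two are level or no call can be made; in this step C7-O9 is the further along.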